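Let us begin at the reactant end of the path, where you have the two partners and every bond stands as drawn. Here is the reaction: `Clc1cccc([N:1]=[N+:8]=[N-:9])c1.C[C:2]#[C:4]c1ccoc1>>C[c:2]1[n:9][n:8][n:1](-c2cccc(Cl)c2)[c:4]1-c1ccoc1`.

Read the left side with me. The azide is a chain of three nitrogens, N1, N8 and N9, and N1 is the one bonded to the benzene ring. That ring carries a chlorine, meta to N1. N8 bears the formal positive charge and N9 the formal negative charge. The other partner is an alkyne. Its triple bond is C2-C4, with a methyl group on C2 and a furan ring on C4.

The step drawn here, read from left to right, is a 1,3-dipolar cycloaddition of an azide to an alkyne.

Now go to the right side. You find a new five-membered ring, with three nitrogens and two carbons in it. Walk round that ring and you meet C2, N9, N8, N1 and C4, and then C2 again. The benzene ring stays on N1, the methyl group stays on C2, and the furan ring stays on C4. Two bonds must form, N1-C4 and N9-C2. Look at what that asks of the atoms: N1, the nitrogen on the benzene ring, ends up bonded to the carbon with the furan ring, and N9, the outer end of the chain, ends up bonded to the carbon with the methyl group. Keep these two pairs in mind as you walk the path with me.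

From here on the calculation takes over. What follows is electronic energy at B3LYP-D3(BJ)/def2-SVP in the gas phase, with each barrier counted from the complex of the two partners, wherever nothing else is named. Bond orders are Wiberg bond orders in the IAO basis.

Fix your eye on the atom pairs N1 and C4, N9 and C2. 2% into the stretch of the path in which the bonds change, the electronic energy at B3LYP-D3(BJ)/def2-SVP in the gas phase stands at 17.0 kcal/mol above the complex of the two partners; N1-C4 is 2.54 Å long (bond order 0.06), N9-C2 is 2.43 Å long (0.09).

Where does the transition state lie? The transition state comes at 26% of the stretch of the path in which the bonds change. How high is it? The calculation gives a barrier that comes to 23.3 kcal/mol above the complex of the two partners, in electronic energy at B3LYP-D3(BJ)/def2-SVP in the gas phase, and beside it stands a barrier that comes to 27.3 kcal/mol above the complex of the two partners, in electronic energy at ωB97M-V/def2-TZVP//B3LYP-D3(BJ)/def2-SVP in the gas phase. How far have the two forming bonds come at that point? Early or late is judged here by the bond orders: on average the two forming bonds have come 22% of their way at the transition state (early under 40%, late over 60%), which makes it early; the place on the way, in per cent of the stretch, is a second measure. The path has a single stage.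

Now turn to N1-C4 and N9-C2 once more. 97% into the stretch of the path in which the bonds change, the electronic energy at B3LYP-D3(BJ)/def2-SVP in the gas phase stands at 39.0 kcal/mol below the complex of the two partners; N1-C4 is 1.46 Å long (bond order 1.12), N9-C2 is 1.38 Å long (1.27). From the point at 97% of that stretch the energy has 18.6 kcal/mol yet to fall to the minimum at the product end of the path. The step has a reaction energy of -57.6 kcal/mol between the minima at the two ends of the path, in electronic energy at B3LYP-D3(BJ)/def2-SVP in the gas phase.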